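`O=C[C:9](=[CH2:2])[CH2:6][S:8][C:5]#[N:1]>>O=C[C:9]([CH2:2][N:1]=[C:5]=[S:8])=[CH2:6]`

`C[Si](C)(C)C[C:9](=[CH2:2])[CH2:6][S:8][C:5]#[N:1]>>C[Si](C)(C)C[C:9]([CH2:2][N:1]=[C:5]=[S:8])=[CH2:6]`

Taken from left to right as drawn, the one reaction is a [3,3]-sigmatropic rearrangement of an allylic cyanate or thiocyanate to an isocyanate or isothiocyanate and so is the other.

A single group separates the two reactions: C9 carries a formyl group in the formyl member and a (trimethylsilyl)methyl group in the (trimethylsilyl)methyl member. On the left-hand side of each reaction stands an allylic thiocyanate. There C9 is doubly bonded to the methylene carbon C2 and singly bonded to the methylene carbon C6, C6 is bonded to S8, S8 to C5, and C5 is triply bonded to N1. On the right-hand side of each stands the isomeric allylic isothiocyanate. For both members, the right-hand side has the new bond N1-C2, and S8-C6 is lost. In the same change C9-C2 drops to a single bond, C6-C9 rises to a double bond, and C5-S8 rises to a double bond, while N1-C5, a triple bond on the left-hand side, is a double bond on the right-hand side. The changed group stands on C9 on each side, and C9 is itself an atom whose bonds change. The atom that joins the group to C9 is the carbonyl carbon in the formyl member and, in the (trimethylsilyl)methyl member, the methylene carbon that bears silicon.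

Structures are not part of the comparison: reactants and products are those of B3LYP-D3(BJ)/def2-SVP, and so are the harmonic frequencies; two reaction energies within 1.0 kcal/mol of each other are too close to call; otherwise the more negative one is named as the lower; either member's reaction energy is a difference between the reactant and the product, each at its lowest located minimum: right-hand side less left-hand side; the level B3LYP-D3(BJ)/def2-SVP and the gas phase are common to the four reaction energies; zero-point correction means adding, for each molecule, the energy that its harmonic vibrations keep at absolute zero. In electronic energy the formyl member shows a reaction energy of -10.1 kcal/mol, the (trimethylsilyl)methyl member one of -12.3 kcal/mol: a difference of 2.2 kcal/mol, and the (trimethylsilyl)methyl member lies lower. Taken in the zero-point-corrected energy, the reaction energy is -9.2 kcal/mol in the formyl member's case and -11.3 kcal/mol in the (trimethylsilyl)methyl member's; the (trimethylsilyl)methyl member's reaction energy is the lower of the two, by 2.1 kcal/mol. Subtracting the formyl member's reaction energy from the (trimethylsilyl)methyl member's gives the energy of a formal exchange: the (trimethylsilyl)methyl member's reaction forwards, the formyl member's backwards. The step from electronic energy to the zero-point-corrected energy changes the reaction energy of the formyl member by +0.9 kcal/mol and that of the (trimethylsilyl)methyl member by +1.0 kcal/mol; that takes the difference from -2.2 kcal/mol to -2.1 kcal/mol: a change of 0.1 kcal/mol. Within the class (205 counted pairs from 147 reactions), a reaction energy shifts by 0.4 kcal/mol in the median, a difference by 0.2 kcal/mol (sizes only); eight in ten differences change by 0.4 kcal/mol at most; a lower member is named in electronic energy in 151 pairs; in the zero-point-corrected energy that member stays lower in 148, gives way in none, and the call is too close in 3; this pair is part of that count. In the case of one more pair from this class, the difference in electronic energy is kept as the estimate in the zero-point-corrected energy, with 0.4 kcal/mol either way covering eight cases out of ten; the lower member stays the lower in 148 of 151 pairs that can be ranked; single reaction energies are shifted at least twice as much, 0.4 kcal/mol against 0.2 kcal/mol in the median; the accuracy of the harmonic treatment is not what these counts test. The rule, applied to this pair, misses by 0.1 kcal/mol, within the 0.4 kcal/mol allowed; and the (trimethylsilyl)methyl member keeps the lower reaction energy from electronic energy to the zero-point-corrected energy.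

How often such an estimate holds was counted on some computed cases of the class; for further cases it may hold less often.

On the same geometries the more reliable ωB97M-V/def2-TZVP gives electronic reaction energies of -1.9 kcal/mol for the formyl member and -4.3 kcal/mol for the (trimethylsilyl)methyl member.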